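Start with what hangs on the bicycle in `O=C(C(F)(F)F)[C:3]1=[CH:7][C@H:6]2O[C@@H:5]1[CH:4]=[CH:1]2>>O=C(C(F)(F)F)[c:3]1[cH:7][cH:6]o[cH:5]1.[CH:1]#[CH:4]`: C3 carries a trifluoroacetyl group, a ketone carbonyl capped by a trifluoromethyl group, and that is the one substituent in the molecule. The step drawn here, read from left to right, is a retro-Diels-Alder loss of an alkyne from a 7-oxanorbornadiene to a furan.

The starting material, `O=C([C:3]1=[CH:7][C@@H:6]2[CH:1]=[CH:4][C@H:5]1O2)C(F)(F)F`, is a six-membered carbon ring spanned by one oxygen bridge. The bridge oxygen is bonded to C5 and C6, the two bridgehead carbons, and each of these carries one hydrogen. C3 and C7 share one ring double bond, and C4 and C1 share the other. The ketone group stands on the alkene carbon C3, which is bonded directly to the bridgehead C5. C7, the other end of that alkene, bears one hydrogen and is bonded to the bridgehead C6. The second alkene, C4 and C1, has one hydrogen on each carbon and carries no substituent.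

Two bonds break: C6-C1 and C5-C4. Nothing new forms as drawn, and one molecule becomes two. C4 and C1 leave as a unit with their hydrogens, and they are the second product, acetylene, `[CH:1]#[CH:4]`. The bond C4-C1, drawn double in the starting material, stands as a triple bond in that product. The other product is the furan `O=C([c:3]1[cH:7][cH:6]o[cH:5]1)C(F)(F)F`. The furan ring is five-membered. Its ring atoms are the bridge oxygen, C5, C3, C7 and C6.

Drawn with localised double bonds, the furan shows three changes in the old carbon framework: C3-C5 rises to a double bond, C6-C7 rises to a double bond, and C7-C3 drops to a single bond. The bridge oxygen keeps its bonds to C5 and C6 and becomes the furan oxygen. The trifluoroacetyl group stays on C3, which now sits between C5 and C7, each with its one hydrogen. The two breaking bonds differ in their surroundings as drawn: C5-C4 starts from the bridgehead bonded to the ketone-bearing carbon, and C6-C1 starts from the bridgehead bonded to C7.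

How far a bond has come means the share that it has made of its change in Wiberg bond order between the path's two ends; energies are electronic, at B3LYP-D3(BJ)/def2-SVP, in the gas phase, counted from the minimum at the reactant end of the path. This step's barrier is 36.0 kcal/mol and its reaction energy +9.0 kcal/mol. The saddle point has C6-C1 at 2.32 Å (bond order 0.32) and C5-C4 at 2.00 Å (bond order 0.46). There the two breaking bonds have come 60% of their way on the mean; in its class, 90 steps computed alike, the median is 60% and eight of ten lie between 59% and 62%: this step lies at that median. Cut in two at their median reaction energy, +11.2 kcal/mol, these steps stand so: the less uphill half has its saddle points at a median of 60%, the other half at 61%: within a point of each other: in this class the two halves do not part; this step is of the less uphill half. Three classes computed alike, in the order of their median reaction energies, each with that median and with the median of how far the bonds have come at its saddle points: a 1,3-dipolar cycloaddition of a nitrone to an alkyne, 223 steps: -43.3 kcal/mol, 31%; a propargyl Claisen-type [3,3]-sigmatropic rearrangement to an allene, 120 steps: -24.9 kcal/mol, 38%; this step's class, 90 steps: +11.2 kcal/mol, 60%. In this step's class the bonds have come within 2 points of the class's median in eight of ten or more of the steps: so much to allow for on a next step of the class.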